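Which bonds change, and between which labelled atoms, in the step `COC/[C:5](=[N:3]\C)[C:6](C)=[N+:1]=[N-:2]>>COC[c:5]1[n:3](C)[n:2][n:1][c:6]1C`?

As drawn, from left to right, this step is a ring closure of an alpha-diazoimine to a 1,2,3-triazole.

C5 carries a methoxymethyl group and is double-bonded to N3, and N3 carries a methyl group. C5 is singly bonded to C6, which carries a methyl group of its own and the diazo group, whose inner nitrogen N1 bears the formal positive charge and whose terminal nitrogen N2 bears the formal negative charge. The reactant is an open chain. The product is a five-membered ring of two carbons and three nitrogens. The one new bond is N3-N2, between the imine nitrogen and the terminal diazo nitrogen, and it closes the ring. No connection between atoms is lost. With the ring written in localised bonds, N3-C5 and C6-N1 drop to single bonds and C5-C6 rises to a double bond. The formal charges on N1 and N2 are gone in the product. N3, which had two neighbours, has three: its methyl group, C5 and N2.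

Each reaction energy is taken between the reactant and the product, each at its lowest located minimum; all energies are electronic energies in the gas phase; both levels are run on one set of geometries, from B3LYP-D3(BJ)/def2-SVP. The reaction energy of this step is -30.1 kcal/mol at M06-2X/def2-TZVP, -33.1 kcal/mol at ωB97M-V/def2-TZVP; the shift is -3.0 kcal/mol. Over 92 counted steps of this class, the same change of level shifts the reaction energy by -2.4 kcal/mol in the median, by -2.9 kcal/mol to -1.8 kcal/mol in eight of ten; this step, one of those counted, lies under that span. For a further step in this class, the reaction energy at ωB97M-V/def2-TZVP is estimated as the one at M06-2X/def2-TZVP less 2.4 kcal/mol, give or take 0.6 kcal/mol, that span's farthest reach from its median; it is the shift's spread that the margin measures: how near either level comes to the true value is another matter. This step by the rule: -30.1 kcal/mol less 2.4 kcal/mol comes to -32.5 kcal/mol; the calculation at ωB97M-V/def2-TZVP has -33.1 kcal/mol, a gap of 0.6 kcal/mol, inside the margin; since the margin is the span's longer side, a step beyond the end nearer the median can still lie inside it.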